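Begin with what the drawing shows. In `N/C(C[N:4]=[CH2:7])=N\O` the nitrogen N4 is doubly bonded to the terminal methylene carbon C7, and on its other side N4 carries a methylene group that leads to a carbon bearing an amino group and an oxime-type nitrogen with its hydroxyl group. The partner is water, `[OH2:5]`, with O5 and H5 joined. The product is `N/C(C[N:4]([OH:5])[CH3:7])=N\O`.

What has to change? O5-H5 breaks. C7-H5 forms, which turns the methylene end into a methyl group. N4-O5 forms, which puts a hydroxyl group on the nitrogen. C7-N4 drops to a single bond. At the saddle point the reacting atoms N4, C7, H5 and O5 form a ring of four atoms.

Before any energy is quoted, a sceptic asks what the number refers to. Here the level is B3LYP-D3(BJ)/def2-SVP in the gas phase and the energies are given in electronic energy, unless something else is named; a barrier is counted from the separated molecules.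

How high is the barrier at the level of the geometry, and what does each other level give for the same stationary points? In the calculation, with the saddle point and the minima on both sides kept as optimised at B3LYP-D3(BJ)/def2-SVP, the barrier in electronic energy above the separated molecules in the gas phase comes to 66.9 kcal/mol at B3LYP-D3(BJ)/def2-SVP, 69.9 kcal/mol at B3LYP/def2-SVP, 82.4 kcal/mol at M06-2X/def2-TZVP and 78.0 kcal/mol at ωB97M-V/def2-TZVP.

One of these levels differs from the geometry's own by the dispersion term alone. What does that term do? The answer from the computed energies is that at B3LYP-D3(BJ)/def2-SVP, in electronic energy, the D3(BJ) dispersion term lowers the barrier, counted from the separated molecules, by 3.0 kcal/mol.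

How large is the shift against the geometry's own level for the remaining levels? Taking them in the order just used, in electronic energy in the gas phase, the change from B3LYP-D3(BJ)/def2-SVP to M06-2X/def2-TZVP//B3LYP-D3(BJ)/def2-SVP raises the barrier, counted from the separated molecules, by 15.5 kcal/mol.

And for the remaining level the comparison shows that in electronic energy in the gas phase, the change from B3LYP-D3(BJ)/def2-SVP to ωB97M-V/def2-TZVP//B3LYP-D3(BJ)/def2-SVP raises the barrier, counted from the separated molecules, by 11.1 kcal/mol.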